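`C[CH2:4][C@@:7](C)(O)/[CH:5]=[NH+:8]\[NH-:1]`

We begin with the ring of five reacting atoms at the saddle point, C4, C7, C5, N8 and N1, and we write the step around it: `C[CH2:4][C@@:7](C)(O)/[CH:5]=[NH+:8]\[NH-:1]>>C[CH2:4][NH:1][NH:8]/[CH:5]=[C:7](\C)O`.

On the left, C7 carries a methyl group, a hydroxyl group, C5 and the methylene carbon C4 of an ethyl group. C5 is double-bonded to N8, which bears the formal positive charge, and N8 is joined to N1, which bears the formal negative charge. On the right, the ethyl group is bonded to N1, and both formal charges are gone. Reading across, C4-N1 forms and C4-C7 breaks. The ethyl group has passed from carbon to nitrogen, and the hydroxyl group stays on C7. In the same step, C7-C5 rises to a double bond and N8-C5 drops to a single bond.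

All that comes rests on one set of structures. The saddle point and the minima on both sides are optimised at B3LYP-D3(BJ)/def2-SVP in the gas phase, and each other level we write up is a single point on those structures. We put two questions on the board. How high is this saddle point above the minimum on the reactant side, at each level? And how far does that number differ from one level to the next?

Unless something else is named, an energy here is an electronic energy at B3LYP-D3(BJ)/def2-SVP in the gas phase, and a barrier is counted from the minimum at the reactant end of the path. For this ethyl shift the calculation gives a 52.8 kcal/mol barrier in electronic energy above the minimum at the reactant end of the path at B3LYP-D3(BJ)/def2-SVP in the gas phase. For the step as a whole we write down a reaction energy of -10.5 kcal/mol in electronic energy between the minima at the two ends of the path at B3LYP-D3(BJ)/def2-SVP in the gas phase.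

Now we keep the structures and go through the other levels, one name after another. The saddle point carries a 54.1 kcal/mol barrier in electronic energy above the minimum at the reactant end of the path at B3LYP/def2-SVP//B3LYP-D3(BJ)/def2-SVP in the gas phase. The step as a whole carries a reaction energy of -12.7 kcal/mol in electronic energy between the minima at the two ends of the path at B3LYP/def2-SVP//B3LYP-D3(BJ)/def2-SVP in the gas phase. Set against B3LYP-D3(BJ)/def2-SVP, B3LYP/def2-SVP//B3LYP-D3(BJ)/def2-SVP raises the barrier, counted from the minimum at the reactant end of the path, by 1.3 kcal/mol, both in electronic energy in the gas phase.

Next on the board we write a 58.7 kcal/mol barrier in electronic energy above the minimum at the reactant end of the path at M06-2X/def2-TZVP//B3LYP-D3(BJ)/def2-SVP in the gas phase. Beside it goes a reaction energy of -11.9 kcal/mol in electronic energy between the minima at the two ends of the path at M06-2X/def2-TZVP//B3LYP-D3(BJ)/def2-SVP in the gas phase. Set against B3LYP-D3(BJ)/def2-SVP, M06-2X/def2-TZVP//B3LYP-D3(BJ)/def2-SVP raises the barrier, counted from the minimum at the reactant end of the path, by 5.9 kcal/mol, both in electronic energy in the gas phase.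

The same saddle point then carries a 58.5 kcal/mol barrier in electronic energy above the minimum at the reactant end of the path at ωB97M-V/def2-TZVP//B3LYP-D3(BJ)/def2-SVP in the gas phase. For the whole step we note a reaction energy of -11.9 kcal/mol in electronic energy between the minima at the two ends of the path at ωB97M-V/def2-TZVP//B3LYP-D3(BJ)/def2-SVP in the gas phase. Set against B3LYP-D3(BJ)/def2-SVP, ωB97M-V/def2-TZVP//B3LYP-D3(BJ)/def2-SVP raises the barrier, counted from the minimum at the reactant end of the path, by 5.7 kcal/mol, both in electronic energy in the gas phase.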